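At the reactant end of the path stand two separate molecules, the ketene `O=C=CF` and the aldehyde `O=CCC(F)F`. With its labels, the whole reaction reads `O=[C:6]=[CH:4]F.FC(F)C[CH:2]=[O:7]>>O=[C:6]1[C@@H:4](F)[C@@H:2](CC(F)F)[O:7]1`. In the ketene, C6 stands in the middle of the chain of three heavy atoms: it carries a double bond to oxygen and a double bond to C4, and C4 carries the fluorine and one hydrogen. In the aldehyde, C2 is the carbonyl carbon and O7 is its oxygen. C2 also carries one hydrogen and a side chain, in which a methylene link connects it to the difluoromethyl group.

The product `O=[C:6]1[O:7][C@H:2](CC(F)F)[C@@H:4]1F` is drawn with a four-membered ring. Reading round that ring gives C6, C4, C2 and O7. The oxygen that came with the ketene stays outside the ring as a carbonyl group on C6, the fluorine stays on C4, and the side chain stays on C2. Every atom of both molecules ends up in the product. Two bonds must therefore form, C4-C2 and C6-O7. C4-C6 drops to a single bond, and C2-O7 drops to a single bond.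

What is open can be put as questions. Does the path run as one stretch, or does it pass through an intermediate? Where along it does the transition state lie, and how high is it? Do the two new bonds change together or one after the other?

Throughout this discussion, by bond order is meant the Wiberg bond order in the IAO basis. Take the path as a whole first. In the calculation, the path has a single stage. The saddle point on that path comes next. On the computed path, the transition state lies at 25% of the stretch of the path in which the bonds change, and judged by how far the bond changes have come, the transition state is early.

Giving that saddle point a height requires a convention for the energies. Unless something else is named, an energy here is an electronic energy at B3LYP-D3(BJ)/def2-SVP in the gas phase, and a barrier is counted from the complex of the two partners. The computed climb to the saddle point comes out as a barrier in electronic energy above the complex of the two partners at B3LYP-D3(BJ)/def2-SVP in the gas phase that comes to 14.7 kcal/mol. Beside it stands a barrier in electronic energy above the complex of the two partners at ωB97M-V/def2-TZVP//B3LYP-D3(BJ)/def2-SVP in the gas phase that comes to 16.9 kcal/mol.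

The question of timing concerns the two new bonds. Each of them has its own midpoint on the path. In the calculation, C4-C2 is half changed at 39% of the stretch of the path in which the bonds change, and C6-O7 is half changed at 34% of that stretch.

The next structure to inspect is one on the way to the ring, with attention on the separation of C4 from C2 and that of C6 from O7. The calculation finds that 51% into the stretch of the path in which the bonds change, the electronic energy at B3LYP-D3(BJ)/def2-SVP in the gas phase stands at 2.0 kcal/mol above the complex of the two partners; C4-C2 is 2.03 Å long (bond order 0.66), C6-O7 is 1.46 Å long (0.84).

The same two separations remain to be read toward the product end, where the drawn ring, with its single bonds C4-C2 and C6-O7, is the reference. Toward that end of the computed path, 97% into that stretch the energy stands at -26.3 kcal/mol; C4-C2 is 1.58 Å long (bond order 0.92), C6-O7 is 1.39 Å long (0.98).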